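Problem. The reactant `CNC(=O)C(N)O` splits into two molecules: `C[NH:9][C:3](=O)[CH:1](N)O>>N[CH2:1]O.C[N:9]=[C:3]=O`. How high is the barrier, and what is the reaction energy? The convention is as follows. Bond orders (Wiberg, IAO basis) and IAO charges are ours, at B3LYP-D3(BJ)/def2-SVP on the geometries of the RGD1 data set. The saddle point and the energies are that set's own: electronic energies at B3LYP-D3/TZVP in the gas phase, each side as the set optimised it, each molecule on its own. The set assigned the saddle point to this reaction with a trained classifier, and it reports no path followed from it at a DFT level.

Solution. What has to be known at the start is which bonds change. In the reactant H9 sits on N9, and C3, the carbonyl carbon, is bonded to both N9 and C1. In the products the former H9 sits on C1, and C1 and C3 belong to different molecules. So C1-H9 forms, N9-H9 breaks and C1-C3 breaks. The four atoms N9, H9, C1 and C3 make up a ring of four at the transition state.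

What would such a ring cost? The forecaster reasoned that a hydrogen bridging two atoms at an acute angle has poor orbital overlap, and that a bond between heavy atoms has to break as well. It reasoned that H9 moves roughly as a proton toward a carbon taking on negative character. The forecaster thought the amino and hydroxyl groups on C1 would do nothing to stabilise that character. It expected a costly step. For the hydrogen, the forecaster pictured a position roughly between the two atoms, and it expected the bond to nitrogen to be stretched while the contact to carbon remained the longer one.

Where is H9 at the saddle point? The calculation gives a C1-H9 distance of 1.44 Å at the transition state and an N9-H9 distance of 1.33 Å. On the bond to carbon: the forecast of 1.48 Å for C1-H9 is 0.04 Å longer than the calculated value and counts as a hit. On the bond to nitrogen: the forecast of 1.32 Å for N9-H9 is 0.01 Å shorter than the calculated value and counts as a hit.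

How far has each bond come? By bond order, C1-H9 has made 30% of its change in bond order, and N9-H9 has made 61% of its change in bond order. For the carbon-carbon bond, C1-C3 has made 61% of its change in bond order.

How high is the climb? The calculation gives a barrier of 92.8 kcal/mol above the reactant. On this energy: the blind forecast of 57.0 kcal/mol for the barrier lies 35.8 kcal/mol under the calculated value.

What remains is the balance between the two sides. The calculation gives a reaction energy of 21.3 kcal/mol. For the way back it gives a 71.5 kcal/mol reverse barrier above the separate products.

Answer: a barrier of 92.8 kcal/mol above the reactant at B3LYP-D3/TZVP; a reaction energy of 21.3 kcal/mol at B3LYP-D3/TZVP.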